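`N#Cc1ccc([N:6]=[N+:5]=[N-:2])cc1.C/[CH:8]=[CH:3]/C=O`

I start with the ring. Five atoms carry the whole change: N6, N5 and N2 from the azide, C3 and C8 from the alkene. I write the partners down. The azide is `N#Cc1ccc([N:6]=[N+:5]=[N-:2])cc1`. Its N6 bears the aryl ring with the cyano group, N5 sits in the middle, N2 is the terminal nitrogen. The alkene is `C/[CH:8]=[CH:3]/C=O`. C8 bears the methyl group, C3 bears the aldehyde group. The product is `C[C@H:8]1[N:2]=[N:5][N:6](c2ccc(C#N)cc2)[C@@H:3]1C=O`.

Now the bonds. N6-C3 forms. N2-C8 forms. That closes a ring of five atoms in the product. C3-C8 drops to a single bond. Inside the azide, N6-N5 drops to a single bond. N5-N2 is drawn double on both sides, and I leave it there. The alkene partner is s-trans at the transition state.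

My questions are these. Where do the atoms stand at the start of the stretch in which the bonds change? How high is the barrier? Where along that stretch does the transition state lie? Does the path run through in one go or in parts? Where does each new bond reach the midpoint of its change? Where do the atoms stand at the product end?

I need conventions in place. For the energies, the level is B3LYP-D3(BJ)/def2-SVP in the gas phase and the energies are given in electronic energy, unless something else is named; a barrier is counted from the complex of the two partners. For the bonds, by bond order is meant the Wiberg bond order in the IAO basis, by charge the IAO charge.

I go to the reactant end and look at the two gaps that have to close, nitrogen to carbon on each side. In the calculation, at 1% of the stretch of the path in which the bonds change the electronic energy at B3LYP-D3(BJ)/def2-SVP in the gas phase is 9.2 kcal/mol above the complex of the two partners, with N6-C3 at 2.53 Å (bond order 0.04), N2-C8 at 2.58 Å (0.06).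

Next I look for the top of the path. The computed path has a barrier in electronic energy above the complex of the two partners at B3LYP-D3(BJ)/def2-SVP in the gas phase that comes to 19.8 kcal/mol. On the same geometry there is a second value, a barrier in electronic energy above the complex of the two partners at ωB97M-V/def2-TZVP//B3LYP-D3(BJ)/def2-SVP in the gas phase that comes to 24.7 kcal/mol.

Where is that top? According to the calculation, the transition state lies at 46% of the stretch of the path in which the bonds change. As for its character, judged by how far the bond changes have come, the transition state is early.

How is the path built? Here the path runs in one stage.

Now the two new bonds, each taken by itself. For the bond at the aldehyde-bearing carbon, N6-C3 reaches half of its change at 61% of the stretch of the path in which the bonds change. For the bond at the methyl-bearing carbon, N2-C8 reaches half of its change at 51% of that stretch.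

What remains is the product end. I look at the same two contacts again, and at the energy beside them. The optimised path shows that at 96% of the stretch of the path in which the bonds change the electronic energy at B3LYP-D3(BJ)/def2-SVP in the gas phase is 5.7 kcal/mol below the complex of the two partners, with N6-C3 at 1.62 Å (bond order 0.86), N2-C8 at 1.52 Å (0.94).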